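`CC(=O)/[CH:6]=[N+:1](\C)[CH2-:5].CO[CH:8]=[CH2:3]`

What does it take to form C6-C3 and C5-C8 in `CC(=O)/[CH:6]=[N+:1](\C)[CH2-:5].CO[CH:8]=[CH2:3]>>CO[C@H:8]1[CH2:5][N:1](C)[C@H:6](C(C)=O)[CH2:3]1`, what barrier does this step have in two kinds of calculation, and what is to be allowed for on a next step of its class?

The step drawn here, read from left to right, is a 1,3-dipolar cycloaddition of an azomethine ylide to an alkene.

The dipole `CC(=O)/[CH:6]=[N+:1](\C)[CH2-:5]` has N1 as its middle atom, with a formal positive charge and a methyl group. Its end C5 is a methylene carbon with a formal negative charge; its other end, C6, is double-bonded to N1 and bears one hydrogen and an acetyl group. The alkene `CO[CH:8]=[CH2:3]` is a methyl vinyl ether: C8 bears the methoxy group and one hydrogen, and C3 is a methylene end. C6 joins C3 and C5 joins C8, giving two new carbon-carbon bonds, and C3-C8 and N1-C6 each drop to a single bond. No bond is drawn as broken. The product `CO[C@@H:8]1[CH2:3][C@@H:6](C(C)=O)[N:1](C)[CH2:5]1` is a neutral five-membered ring of N1, C5, C8, C3 and C6, with the methoxy group on C8 and the acetyl group on C6. The transition state computed for this step is the exo form, with the acetyl carbonyl group s-cis to the N1-C6 double bond.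

The geometries come from B3LYP-D3(BJ)/def2-SVP; the barriers, electronic energies in the gas phase, count from the separated molecules. From B3LYP-D3(BJ)/def2-SVP to ωB97M-V/def2-TZVP this step's barrier goes from 5.5 kcal/mol to 8.7 kcal/mol: by +3.2 kcal/mol. In its class the 170 steps computed alike have a median move of +3.7 kcal/mol; eight of ten are found in the span from +2.4 kcal/mol to +5.0 kcal/mol: this step lies inside that span. On a next step computed alike the B3LYP-D3(BJ)/def2-SVP barrier and the class's median together estimate the barrier that ωB97M-V/def2-TZVP would give, allowance 1.3 kcal/mol: in eight of ten cases or more a counted step stayed within the allowance. The bare distance between this step's two barriers is 3.2 kcal/mol; once the median is added the distance is 0.5 kcal/mol (the sum: 9.2 kcal/mol): within the allowance. The 170 steps counted include this step.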